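Let us put the step on the board and name the bonds that have to change in `CC[S@@:8]([CH2:5][CH3:6])=[N:7]S(=O)(=O)C1CC1>>[CH2:6]=[CH2:5].CC[S:8][NH:7]S(=O)(=O)C1CC1`: H6-N7 forms, while H6-C6 and C5-S8 break. The step drawn here, read from left to right, is a syn elimination of a sulfilimine over five centres, the nitrogen taking the beta hydrogen, giving an alkene and a sulfenamide.

Reading the left side, we see sulfur S8 carrying two ethyl groups and doubly bonded to N7, and N7 carrying a sulfonyl group with a three-membered carbon ring on it. C5 is the carbon on S8, and C6 is its methyl neighbour, the carbon that gives up H6. On the right, C6-C5 rises to a double bond in the departing alkene, and S8-N7 drops to a single bond. The second ethyl group and the sulfonyl group come through untouched.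

The saddle point and the minima on both sides are optimised at B3LYP-D3(BJ)/def2-SVP, and each other level is a single point on those geometries. So we have two questions for the board. How high is the barrier for this saddle point, and how far does the number differ from level to level? What separates the two sides of the reaction at each of those levels?

For the board, energies are given in electronic energy at B3LYP-D3(BJ)/def2-SVP in the gas phase and a barrier is counted from the reactant at its lowest located minimum, unless something else is named. Our reference for this saddle point is a barrier of 23.0 kcal/mol in electronic energy above the reactant at its lowest located minimum at B3LYP-D3(BJ)/def2-SVP in the gas phase. The single points come next, and the opening entry is a barrier of 27.8 kcal/mol in electronic energy above the reactant at its lowest located minimum at B3LYP-D3(BJ)/def2-TZVP//B3LYP-D3(BJ)/def2-SVP in the gas phase. Next on the board stands a barrier of 25.0 kcal/mol in electronic energy above the reactant at its lowest located minimum at PBE0-D3(BJ)/def2-SVP//B3LYP-D3(BJ)/def2-SVP in the gas phase. Its companion with the other basis set is a barrier of 30.1 kcal/mol in electronic energy above the reactant at its lowest located minimum at PBE0-D3(BJ)/def2-TZVP//B3LYP-D3(BJ)/def2-SVP in the gas phase. We then write down a barrier of 28.2 kcal/mol in electronic energy above the reactant at its lowest located minimum at M06-2X/6-311+G(d,p)//B3LYP-D3(BJ)/def2-SVP in the gas phase. The last entry in this column is a barrier of 33.0 kcal/mol in electronic energy above the reactant at its lowest located minimum at ωB97X-D/def2-TZVP//B3LYP-D3(BJ)/def2-SVP in the gas phase.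

Now the two ends of the step. We start the second column with a 0.0 kcal/mol reaction energy in electronic energy between the separate, relaxed molecules of the two sides at B3LYP-D3(BJ)/def2-SVP in the gas phase. Beneath it goes a 4.1 kcal/mol reaction energy in electronic energy between the separate, relaxed molecules of the two sides at B3LYP-D3(BJ)/def2-TZVP//B3LYP-D3(BJ)/def2-SVP in the gas phase. The next line carries a 5.0 kcal/mol reaction energy in electronic energy between the separate, relaxed molecules of the two sides at PBE0-D3(BJ)/def2-SVP//B3LYP-D3(BJ)/def2-SVP in the gas phase. Then comes a 10.1 kcal/mol reaction energy in electronic energy between the separate, relaxed molecules of the two sides at PBE0-D3(BJ)/def2-TZVP//B3LYP-D3(BJ)/def2-SVP in the gas phase. We add a -1.4 kcal/mol reaction energy in electronic energy between the separate, relaxed molecules of the two sides at M06-2X/6-311+G(d,p)//B3LYP-D3(BJ)/def2-SVP in the gas phase. The column closes with a 5.0 kcal/mol reaction energy in electronic energy between the separate, relaxed molecules of the two sides at ωB97X-D/def2-TZVP//B3LYP-D3(BJ)/def2-SVP in the gas phase.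

Back to the barriers, where we take the differences line by line, in the same order of levels. On the opening line, with B3LYP-D3(BJ)/def2-SVP as the reference, B3LYP-D3(BJ)/def2-TZVP//B3LYP-D3(BJ)/def2-SVP gives a barrier, counted from the reactant at its lowest located minimum, that is 4.8 kcal/mol higher, in electronic energy in the gas phase. On the next line, with B3LYP-D3(BJ)/def2-SVP as the reference, PBE0-D3(BJ)/def2-SVP//B3LYP-D3(BJ)/def2-SVP gives a barrier, counted from the reactant at its lowest located minimum, that is 2.0 kcal/mol higher, in electronic energy in the gas phase. Moving down the board, with B3LYP-D3(BJ)/def2-SVP as the reference, PBE0-D3(BJ)/def2-TZVP//B3LYP-D3(BJ)/def2-SVP gives a barrier, counted from the reactant at its lowest located minimum, that is 7.1 kcal/mol higher, in electronic energy in the gas phase. On the line beneath, with B3LYP-D3(BJ)/def2-SVP as the reference, M06-2X/6-311+G(d,p)//B3LYP-D3(BJ)/def2-SVP gives a barrier, counted from the reactant at its lowest located minimum, that is 5.2 kcal/mol higher, in electronic energy in the gas phase. And on the closing line, with B3LYP-D3(BJ)/def2-SVP as the reference, ωB97X-D/def2-TZVP//B3LYP-D3(BJ)/def2-SVP gives a barrier, counted from the reactant at its lowest located minimum, that is 10.0 kcal/mol higher, in electronic energy in the gas phase.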